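Let us begin with what the forecaster can see and what it cannot. It sees the two structures, the bonds marked as changing and the question put to it; it sees no number from the calculation. So we put the same drawing on the board and stand where it stood: `Fc1c(F)c(F)c([N:7]=[N+:9]=[N-:1])c(F)c1F.C[C:8](C)=[CH:2][N+](=O)[O-]>>C[C:8]1(C)[N:7](c2c(F)c(F)c(F)c(F)c2F)[N:9]=[N:1][C@H:2]1[N+](=O)[O-]`.

The step drawn here, read from left to right, is a 1,3-dipolar cycloaddition of an azide to an alkene. Partner A is `[N-:1]=[N+:9]=[N:7]c1c(F)c(F)c(F)c(F)c1F`, which bears N1, N7 and N9, and partner B is `C[C:8](C)=[CH:2][N+](=O)[O-]`, which bears C2 and C8.

We read the structures before anything else. Partner A carries the pentafluorophenyl ring on N7, N1 stands at the free end of the azide chain, and N9 sits between them. In partner B, C2 carries the nitro group and C8 carries two methyl groups. Two bonds form, N7-C8 and N1-C2, and they close a five-membered ring of N7, N9, N1, C2 and C8. C8-C2 drops to a single bond, and N7-N9 drops to a single bond as well.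

Now we follow the reasoning from the drawing. The forecaster mistook N1 for the most nucleophilic end, which in an azide is the substituted nitrogen, here N7. It reasoned that the nitro group would keep C2 flat and accessible. The forecaster therefore expected N1-C2 to be the more advanced contact. The forecaster thought that the pentafluorophenyl group would drain electron density from N7 and make it a poor partner. It reasoned that the two methyl groups on C8 would delay N7-C8, and that pyramidalizing a fully substituted carbon would delay it too. N7-C8 should then stay clearly longer than N1-C2 at the saddle point.

For the barrier, the forecaster reasoned that the pentafluorophenyl group would lower the frontier orbitals of the azide and that the nitro group would lower those of the alkene. It concluded that the two partners would be electronically mismatched. The forecaster thought that the gem-dimethyl end would add to the cost, and that lost conjugation in both components would cost energy before the new bonds paid back. For the look of the transition state, the forecaster pictured a point midway between reactants and product, since both forming bonds would still be far from their final lengths and pyramidalization would be moderate.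

We turn to the calculation. It locates a saddle point with a single imaginary frequency of 372i cm-1, and the path runs in one stage. We take the contact at the nitro-bearing carbon to begin with, where the optimised structure has N1-C2 measuring 2.10 Å at the transition state. The forecast of 2.15 Å for N1-C2 is 0.05 Å longer than the calculated value and counts as a hit. At the carbon with the two methyl groups we find N7-C8 measuring 2.13 Å. The forecast of 2.40 Å for N7-C8 is 0.27 Å longer than the calculated value. Side by side on the board, N7-C8 at the transition state, 2.13 Å, and N1-C2, 2.10 Å, are about the same. The product has N7-C8 measuring 1.49 Å at the product end of the path and N1-C2 measuring 1.46 Å.

The motion across the saddle point comes next: N7-C8 makes up 39% of the stretching of the two forming bonds in the imaginary mode, and N1-C2 makes up 61% of the stretching of the two forming bonds in the imaginary mode.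

We want a measure for the state of each bond, and charges are IAO charges and bond orders are Wiberg bond orders in the IAO basis, at B3LYP-D3(BJ)/def2-SVP. The new contacts show an N7-C8 bond order of 0.33 at the transition state and an N1-C2 bond order of 0.38. The other bonds of the ring show an N7-N9 bond order of 1.34, a C8-C2 bond order of 1.40 and an N1-N9 bond order of 2.12. Turning to progress, N7-C8 has made 36% of its change in bond order, and N1-C2 has made 37% of its change in bond order. At the transition state, N1-C2 and N7-C8 are about equally far along, with a synchronicity of 0.98 at the transition state. On average the two forming bonds stand at 36% of their change in bond order at the transition state. The blind forecast that the transition state would be central does not hold: the saddle point is early.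

We glance at the charge between the partners: partner A has taken up 0.04 e of charge at the transition state, and partner B has given up 0.04 e of charge at the transition state.

Energies are what remain on the board. Energies are given in electronic energy at ωB97M-V/def2-TZVP//B3LYP-D3(BJ)/def2-SVP in the gas phase and a barrier is counted from the separated molecules, unless something else is named. Closing the ring comes with a reaction energy of -28.3 kcal/mol at ωB97M-V/def2-TZVP//B3LYP-D3(BJ)/def2-SVP in the gas phase, in electronic energy, between the separate, relaxed molecules of the two sides. For the climb to the saddle point, the calculation arrives at a 16.8 kcal/mol barrier at ωB97M-V/def2-TZVP//B3LYP-D3(BJ)/def2-SVP in the gas phase, in electronic energy, above the separated molecules. The blind forecast of 21.0 kcal/mol for the barrier in electronic energy above the separated molecules at ωB97M-V/def2-TZVP//B3LYP-D3(BJ)/def2-SVP in the gas phase lies 4.2 kcal/mol over the calculated value.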